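`C=C(N)/[N:7]=[CH:5]\[C:9](N)=O`

Question: for the shift of the amide carbon from C5 to N7 in `C=C(N)/N=C\C(N)=O`, how high is the barrier at each level applied to the optimised structures?

Answer. Start with the groups around the reacting atoms, using the labelled drawing `C=C(N)/[N:7]=[CH:5]\[C:9](N)=O`. C5 is the carbon of an imine: it is doubly bonded to N7, carries one hydrogen, and holds C9 as its remaining substituent. C9 is the carbonyl carbon of a primary amide, bonded to an oxygen and to an amino group. N7 has two neighbours, C5 on one side and, on the other, a vinylic carbon that bears an amino group and a terminal methylene end. In the product `[H]/[C-:5]=[N+:7](/C(=C)N)[C:9](N)=O` the amide group is attached to N7, which now has three neighbours and a formal positive charge, while C5 keeps only its hydrogen and the double bond to N7 and is drawn with a formal negative charge. Two bonds change: C9-N7 forms and C9-C5 breaks. The amide group moves over to the neighbouring atom, and the reactant, drawn free of formal charges, becomes a product with charges on two adjacent atoms.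

The saddle point and the minima on both sides of it were optimised at B3LYP-D3(BJ)/def2-SVP; every other level enters as a single point on those geometries. Three questions are open. What does the step cost at the geometry's own level? What does each of the other levels give for the same climb? What is the energy of the product minimum against the reactant minimum?

One convention applies throughout: what follows is electronic energy at B3LYP-D3(BJ)/def2-SVP in the gas phase wherever nothing else is named, with each barrier counted from the minimum at the reactant end of the path.

For the barriers, on the geometries optimised at B3LYP-D3(BJ)/def2-SVP, the saddle point's and those of the minima on both sides, the barrier in electronic energy above the minimum at the reactant end of the path in the gas phase comes to 92.6 kcal/mol at B3LYP-D3(BJ)/def2-SVP, 93.5 kcal/mol at B3LYP/def2-SVP, 88.1 kcal/mol at M06-2X/def2-TZVP and 86.6 kcal/mol at ωB97M-V/def2-TZVP.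

The reaction energies come next, in the same order of levels. The geometry's own level yields a reaction energy of 36.1 kcal/mol in electronic energy between the minima at the two ends of the path at B3LYP-D3(BJ)/def2-SVP in the gas phase. Leaving the dispersion term out leads to a reaction energy of 37.3 kcal/mol in electronic energy between the minima at the two ends of the path at B3LYP/def2-SVP//B3LYP-D3(BJ)/def2-SVP in the gas phase. The third level returns a reaction energy of 32.5 kcal/mol in electronic energy between the minima at the two ends of the path at M06-2X/def2-TZVP//B3LYP-D3(BJ)/def2-SVP in the gas phase. The fourth level returns a reaction energy of 31.5 kcal/mol in electronic energy between the minima at the two ends of the path at ωB97M-V/def2-TZVP//B3LYP-D3(BJ)/def2-SVP in the gas phase.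

Now the shifts of the barrier against the geometry's own level. As for the dispersion correction, at B3LYP-D3(BJ)/def2-SVP, in electronic energy, the D3(BJ) dispersion term moves the barrier, counted from the minimum at the reactant end of the path, by 0.9 kcal/mol, which counts as about the same. For the third level, going from B3LYP-D3(BJ)/def2-SVP to M06-2X/def2-TZVP//B3LYP-D3(BJ)/def2-SVP, in electronic energy in the gas phase, lowers the barrier, counted from the minimum at the reactant end of the path, by 4.5 kcal/mol. For the fourth level, going from B3LYP-D3(BJ)/def2-SVP to ωB97M-V/def2-TZVP//B3LYP-D3(BJ)/def2-SVP, in electronic energy in the gas phase, lowers the barrier, counted from the minimum at the reactant end of the path, by 6.0 kcal/mol.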